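`O=[C:9]=[CH:5]F.COC(OC)[CH:4]=[O:6]>>COC(OC)[C@@H:4]1[C@@H:5](F)[C:9](=O)[O:6]1` is the fluoro member, and `O=[C:9]=[CH:5]Br.COC(OC)[CH:4]=[O:6]>>COC(OC)[C@H:4]1[C@H:5](Br)[C:9](=O)[O:6]1` is the bromo member. Taken from left to right as drawn, each of the two reactions is a [2+2] cycloaddition of a ketene with a carbonyl compound to a beta-lactone.

A single atom changes between the two structures: the fluoro member carries fluorine on C5 where the bromo member carries bromine. The left-hand side of each reaction holds two molecules. One is the ketene, in which C9 is doubly bonded to its oxygen and to C5, while C5 bears one hydrogen and the halogen. The other, in both reactions, is an aldehyde with the carbonyl group C4-O6, and its C4 bears a carbon with two methoxy groups. The right-hand side holds one molecule, with a four-membered ring made up of C4, C5, C9 and O6. In both reactions, the right-hand side has two bonds that the left-hand side lacks: C5-C4 and C9-O6, which close the ring. In both reactions, C5-C9 drops to a single bond, and C4-O6 drops to a single bond. The halogen stands directly on C5, an atom whose bonds change. On the left-hand side, C5 is the ketene carbon doubly bonded to C9; on the right-hand side, it is a ring carbon bonded to C4 and C9.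

Either member's reaction energy is a difference between the separate, relaxed molecules of the two sides: right-hand side less left-hand side; reaction energies are ranked with their signs, the more negative being the lower, and not ranked at 1.0 kcal/mol or less apart; the reaction energies compared come from the single level B3LYP-D3(BJ)/def2-SVP, for the gas phase; neither kind of energy has structures of its own: structures and harmonic frequencies are those of B3LYP-D3(BJ)/def2-SVP; a molecule's zero-point-corrected energy takes in, beside the electronic energy, the energy that its harmonic vibrations keep at absolute zero. The reaction energies in electronic energy are -48.6 kcal/mol (the fluoro member) and -41.2 kcal/mol (the bromo member), so that the fluoro member lies 7.4 kcal/mol lower. Taken in the zero-point-corrected energy, the reaction energy is -43.7 kcal/mol in the fluoro member's case and -36.3 kcal/mol in the bromo member's; the fluoro member's reaction energy is the lower of the two, by 7.4 kcal/mol. Subtracting the fluoro member's reaction energy from the bromo member's gives the energy of a formal exchange: the bromo member's reaction forwards, the fluoro member's backwards. As the kind of energy changes, the fluoro member's reaction energy shifts by +4.9 kcal/mol, the bromo member's by +4.9 kcal/mol: the difference stays at +7.4 kcal/mol, the same to the tenth. In this class, where 461 pairs of 357 reactions are counted, this change of the kind of energy shifts a reaction energy by 4.8 kcal/mol and the difference within a pair by 0.2 kcal/mol, median sizes; in eight pairs out of ten the difference changes by at most 0.4 kcal/mol; of 393 pairs with a lower member in electronic energy, that member is still the lower in the zero-point-corrected energy in 388, the other one in none, and the call is too close in 5; the pairs counted for the class include this pair. For a pair of the class that was not counted, estimate the difference in the zero-point-corrected energy by the one in electronic energy; eight times out of ten the two lie within 0.4 kcal/mol; the lower member stays the lower in 388 of 393 pairs that can be ranked; a difference changes by 0.2 kcal/mol in the median, a reaction energy on its own shifts by 4.8 kcal/mol: at least twice as much; the counts compare one setting with the other and give no verdict on the harmonic treatment. The rule holds exactly here: the difference is the same to the tenth at both settings; and the fluoro member keeps the lower reaction energy from electronic energy to the zero-point-corrected energy.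

How often such an estimate holds was counted on some computed cases of the class; for further cases it may hold less often.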